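The question is how the step `C1CC(/[CH:3]=[S+:7]/[O-:4])C1.C[C:8]#[C:5]Br>>C[C:8]1=[C:5](Br)[C@H:3](C2CCC2)[S:7][O:4]1` runs and how high its barrier lies. C3 bears a hydrogen and a cyclobutyl group and is double-bonded to S7. S7 carries the formal positive charge and is bonded to O4, which carries the formal negative charge. On the alkyne, C5 bears the bromine and C8 bears the methyl group. Partner A is `[O-:4]/[S+:7]=[CH:3]/C1CCC1`, which bears C3, O4 and S7, and partner B is `C[C:8]#[C:5]Br`, which bears C5 and C8. The step drawn here, read from left to right, is a 1,3-dipolar cycloaddition of a sulfine (a thiocarbonyl oxide) to an alkyne.

Two bonds form, C3-C5 and O4-C8. C3-S7 drops to a single bond and C5-C8 drops to a double bond. The product is `C[C:8]1=[C:5](Br)[C@H:3](C2CCC2)[S:7][O:4]1`, a five-membered ring holding C3, S7, O4, C8 and C5.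

From the structures the forecaster reasoned that C3 would be the soft end of the dipole, with a large frontier orbital coefficient. It also reasoned that O4 would be the hard end and slower to bond. The bromine should make C5 the more electrophilic end of the triple bond, a natural site for C3 to attack. The forecaster expected C3-C5 to be the more developed bond at the transition state, with O4-C8 trailing it at a greater distance. The forecaster thought that the stiff triple bond would have to bend at both termini, and that this distortion would be a penalty on the barrier.

Now the saddle point itself. The optimised structure has a single imaginary frequency of 385i cm-1 and C3-C5 at 2.28 Å and O4-C8 at 2.21 Å at the transition state. For the carbon-carbon distance, the forecast of 2.20 Å for C3-C5 was 0.08 Å too short, which counts as a hit. The forecast of 2.30 Å for O4-C8 was 0.09 Å too long, which counts as a hit. The guess that O4-C8 would be the greater distance did not hold, however, as it is the shorter of the two.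

How far has each bond come? By bond order is meant the Wiberg bond order in the IAO basis, by charge the IAO charge, at B3LYP-D3(BJ)/def2-SVP. At the saddle point the two new bonds show a C3-C5 bond order of 0.31 at the transition state and an O4-C8 bond order of 0.26. The bonds already present show a C3-S7 bond order of 1.36, a C5-C8 bond order of 2.42 and an O4-S7 bond order of 1.16. C3-C5 has made 31% of its change in bond order, and O4-C8 has made 24% of its change in bond order. As to the two forming bonds, the blind forecast that C3-C5 would be further along than O4-C8 at the transition state has the bond orders leaning in its favour: they put C3-C5 ahead, though it does not lead by enough on every measure for a firm call. On average the two forming bonds stand at 27% of their change in bond order at the transition state; the transition state is early. Along the path the bonds change in one stage.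

Does net charge pass between the partners at the saddle point? The calculation has a net charge of 0.00 e on partner A at the transition state and a net charge of 0.00 e on partner B at the transition state. Which frontier pairing has the narrower gap? The gap from the HOMO of partner A to the LUMO of partner B at B3LYP-D3(BJ)/def2-SVP, 6.9 eV, is larger than the gap from the HOMO of partner B to the LUMO of partner A at B3LYP-D3(BJ)/def2-SVP, 5.0 eV.

That leaves the energies, and barriers are counted from the separated molecules; unless something else is named they are given in electronic energy, in the gas phase, at ωB97M-V/def2-TZVP//B3LYP-D3(BJ)/def2-SVP. The climb to the saddle point comes out as a barrier in electronic energy above the separated molecules at ωB97M-V/def2-TZVP//B3LYP-D3(BJ)/def2-SVP in the gas phase that comes to 20.4 kcal/mol. The blind forecast of 19.0 kcal/mol for the barrier in electronic energy above the separated molecules at ωB97M-V/def2-TZVP//B3LYP-D3(BJ)/def2-SVP in the gas phase was 1.4 kcal/mol too low, which counts as a hit.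

What does it cost to bend each partner into shape? The electronic distortion energy of partner A at B3LYP-D3(BJ)/def2-SVP in the gas phase, 10.6 kcal/mol, is smaller than that of partner B, 13.2 kcal/mol. The 10.6 kcal/mol of electronic energy to distort partner A, the 13.2 kcal/mol of electronic energy to distort partner B and the electronic interaction energy of -13.9 kcal/mol between them add up to the barrier of 9.9 kcal/mol in electronic energy above the separated molecules at B3LYP-D3(BJ)/def2-SVP in the gas phase.

Where does the step end? Beyond the saddle point lies the ring product, with a reaction energy of -59.3 kcal/mol in electronic energy between the separate, relaxed molecules of the two sides at ωB97M-V/def2-TZVP//B3LYP-D3(BJ)/def2-SVP in the gas phase.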